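`C=[C:5](/[C:8](C)=[N:2]\[C-:6]=[NH2+])[CH3:1]>>C=[C:5]=[C:8](C)/[N:2]=[C:6](/N)[CH3:1]`

Among the atoms of the chain that runs from the isopropenyl group through the imine nitrogen to the carbon with the formal negative charge, is it the imine nitrogen whose charge turns negative by the greatest amount on the way to the transition state?

As drawn, the reactant is a conjugated chain: an isopropenyl group, an imine carbon with its methyl group, the imine nitrogen, a carbon with a formal negative charge and an iminium end. A methyl group migrates along this chain: C1-C6 forms and C1-C5 breaks. The product is drawn as an allene joined to an amidine.

In e, and in the order reactant end of the path, transition state, product end, the labelled atoms bear these IAO charges, at B3LYP-D3(BJ)/def2-SVP: C6 -0.03, 0.17, 0.28; C1 -0.39, -0.41, -0.42; C5 0.01, -0.01, -0.05; C8 0.09, 0.08, 0.08; N2 -0.13, -0.27, -0.36.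

N2 is the imine nitrogen, bonded to C8 on one side and to C6 on the other, and on the way to the transition state N2 has become more negative by 0.14 e: the largest such shift among the labelled atoms. It is an end of neither C1-C6 nor C1-C5; it sits next to C6.

C6 is the carbon drawn with the formal negative charge, placed between N2 and the iminium nitrogen, and on the way to the transition state C6 has become more positive by 0.20 e: the largest such shift among the labelled atoms.

Of the whole shift in charge on the labelled atoms the larger part lies before the transition state.

Once more in the order reactant end of the path, transition state, product end, the bonds that change have these Wiberg orders (IAO basis, at B3LYP-D3(BJ)/def2-SVP): C1-C6 0.00, 0.46, 1.00; C1-C5 1.03, 0.49, 0.01; C8-C5 1.08, 1.38, 1.77; C8-N2 1.59, 1.32, 1.10. As drawn, N2-C6 also goes from single to double, and the bond from C6 to the iminium nitrogen from double to single.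

A synchronicity of 1 would mean that the bonds that form or break (C1-C6 and C1-C5) have all gone through the same share of their change in bond order at the transition state; it is 0.94, and the bonds that only change their order are not counted in it.

C1-C5 is the bond that ties the migrating methyl group to the central carbon of the isopropenyl group, and C1-C5 makes up 65% of the stretching of the two forming and breaking bonds in the transition state's imaginary mode (680i cm-1): the largest share.

For the migration of the methyl carbon C1, the calculation gives a barrier in electronic energy above the minimum at the reactant end of the path at ωB97M-V/def2-TZVP//B3LYP-D3(BJ)/def2-SVP in the gas phase that comes to 63.2 kcal/mol.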